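`[Au+:2]<-1(<-[C:5](c2c([NH2:1])ccc(-c3ccc(NC4=C(Br)C(O[C@H]4OC)=O)cc3)c2)#[C:4]1C)<-[P:3](c1ccccc1)(c1ccccc1)c1ccccc1`

The groups next to the gold atom Au2 are the phosphorus atom P3 and the alkyne carbons C5 and C4: `[Au+:2]<-1(<-[C:5](c2c([NH2:1])ccc(-c3ccc(NC4=C(Br)C(O[C@H]4OC)=O)cc3)c2)#[C:4]1C)<-[P:3](c1ccccc1)(c1ccccc1)c1ccccc1>>[Au:2](<-[P:3](c1ccccc1)(c1ccccc1)c1ccccc1)[C:5]1c2c([NH2+:1][C:4]=1C)ccc(c2)-c1ccc(cc1)NC1=C(C(=O)O[C@H]1OC)Br`. At the start Au2 bears triphenylphosphine. Arrows mark ligand atoms that lend electrons to the metal, and neighbouring carbons with arrows are held side-on as one unit. C4 bears a methyl group, and C5 is bonded to a benzene ring that holds the amino nitrogen N1 on the adjacent ring carbon. The source of the energies and structures is a neural network potential, OrbMol v2. By the drawing, C4-N1 forms, and Au2-C4 breaks. The step is the closure of a five-membered ring by a neighbouring heteroatom on a gold-bound alkyne. The complex holds one positive charge overall, and the counterion was left out. This is a single step of the cycle, from a complex treated as formed. The ring at the far end of the aryl chain, with its bromine, methoxy group and ring carbonyl, stays as drawn.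

The forecaster saw the drawing, the kind of step, the method and a note on the starting form, but no number. The forecaster reasoned that the phosphine-bearing gold fragment was a soft, moderately electrophilic cation. It saw that N1 could reach C4, the methyl-bearing carbon, only through an endo closure, which required the alkyne to bend and the nitrogen lone pair to twist out of conjugation with its ring, at some cost in energy. It judged that the distant enamine-type donor kept the arene fairly electron-rich, and it pictured the metal slipping toward C5 to become a sigma-bound vinyl gold. It therefore looked for a moderate barrier and a fairly late saddle point, the attack being intramolecular but geometrically strained. The new carbon-nitrogen and gold-carbon sigma bonds counted in favour of the end, but with the charge left on an ammonium centre and the aniline conjugation lost, it anticipated only modest exothermicity.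

OrbMol v2 approximates ωB97M-V/def2-TZVPD; a small network trained at that level on like steps corrected its electronic energies. The electronic energies hold no zero-point energy. Barriers are counted from the starting form, in gas-phase electronic energy. The step takes a climb of 16.1 kcal/mol to the saddle point. The path was followed from one starting conformer. The guess for the barrier, 14.0 kcal/mol, lay 2.1 kcal/mol too low. The end lies 2.1 kcal/mol below the start, which leaves 18.2 kcal/mol for the reverse step. The guess for the end minus the start, -7.0 kcal/mol, turned out 4.9 kcal/mol too low. C4-N1 is 2.32 Å in the transition state and 1.53 Å at the end. For C4-N1 in the transition state the guess came to 2.05 Å, 0.27 Å too short. Au2-C4 is 2.30 Å at the start, 2.92 Å at the saddle and 3.18 Å at the end. The guess for Au2-C4 at the saddle, 2.75 Å, lay 0.17 Å too short. Au2-C5 goes from 2.28 Å at the start to 2.12 Å at the saddle and to 2.07 Å at the end. C5-C4 measures 1.26 Å at the saddle point, against 1.23 Å at the start and 1.33 Å at the end. The angle Au2-C5-C4 goes from 75° at the start to 118° at the transition state and to 137° at the end. At the transition state the angle P3-Au2-C5 is 162°, at the end 165°.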